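`CC[C:5]#[N+:3][S-:4].CS[CH:6]=[CH2:1]>>CC[C:5]1=[N:3][S:4][CH2:1][C@@H:6]1SC`

`[CH:5]#[N+:3][S-:4].CS[CH:6]=[CH2:1]>>CS[C@H:6]1[CH:5]=[N:3][S:4][CH2:1]1`

Each of the two reactions drawn here, read from left to right, is a 1,3-dipolar cycloaddition of a nitrile sulfide to an alkene.

What stays the same in both reactions: the alkene partner, methyl vinyl sulfide, with its methylsulfanyl group on C6 and a bare methylene end at C1, and the C5-N3-S4 chain of the nitrile sulfide, drawn with a triple bond between C5 and N3, a positive charge on N3 and a negative charge on S4. Two new bonds form, C5-C6 and S4-C1, and no bond breaks outright. C6-C1 drops to a single bond, and C5-N3 is drawn double in the products. The one change is the group on C5: the ethyl member carries an ethyl group there, the hydrogen member a hydrogen. C5 is one end of a new bond, so the varied group sits directly on a reacting atom. Each product is a five-membered ring holding one sulfur and one nitrogen. Going round it: C5, N3, S4, C1, C6, with the methylsulfanyl group still on C6.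

The barriers are told in electronic energy, in the gas phase; a gap is called only where it is larger than 1.0 kcal/mol; one set of geometries, from B3LYP-D3(BJ)/def2-SVP, serves both levels; the two barriers have one kind of zero: the separated molecules.

The barriers at B3LYP/def2-SVP are 14.7 kcal/mol for the ethyl member and 13.4 kcal/mol for the hydrogen member: the two lie 1.3 kcal/mol apart, and the hydrogen member has the lower barrier.

The ethyl member comes to a barrier of 5.1 kcal/mol at B3LYP-D3(BJ)/def2-SVP, the hydrogen member to one of 5.9 kcal/mol: the two lie 0.8 kcal/mol apart, too close to call.

The barriers move by -9.6 kcal/mol for the ethyl member and by -7.5 kcal/mol for the hydrogen member between B3LYP/def2-SVP and B3LYP-D3(BJ)/def2-SVP; the gap, the hydrogen member's barrier less the ethyl member's, goes from -1.3 kcal/mol to +0.8 kcal/mol: a move of 2.1 kcal/mol.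

Over 522 counted pairs, made of 364 reactions of this class, the median size of a barrier's move is 9.3 kcal/mol, that of a gap's move 0.6 kcal/mol; 1.8 kcal/mol or less holds for eight of ten gaps; of the 317 pairs whose gap is called at B3LYP/def2-SVP, the order is kept at B3LYP-D3(BJ)/def2-SVP by 227, turned round by 8 and too close to call for 82; this pair is among those counted.

When a further pair of the class is taken up, the estimate of the gap at B3LYP-D3(BJ)/def2-SVP is the gap at B3LYP/def2-SVP, to within 1.8 kcal/mol in eight cases of ten; a barrier by itself moves by 9.3 kcal/mol in the median, at least twice as far as a gap (0.6 kcal/mol); these numbers leave aside how near either level comes to the truth.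

For this pair the gap's move is 2.1 kcal/mol: beyond the 1.8 kcal/mol of eight in ten; the hydrogen member has the lower barrier at B3LYP/def2-SVP; at B3LYP-D3(BJ)/def2-SVP the two are too close to call.

How often such an estimate holds was counted on some computed cases of the class; for further cases it may hold less often.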